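Take the step as drawn, `[H]/N=[C:7](\C)[N+:1](=O)[C:8]([O-:9])=[CH2:4]>>[H]/N=[C:7](\C)[O:9][C:8](=[CH2:4])[N:1]=O`: C7 carries a methyl group and a doubly bonded nitrogen with one hydrogen on it, C8 carries a methylene end, C4, and N1 stands between C7 and C8. This step is classed by the bonds that change in it: a carbon-oxygen bond forms and a carbon-nitrogen bond breaks; the other members are steps that start from one molecule, taken from a public data set and computed anew, that share this pattern. In the steps of one class the same bonds change and the same ones share an atom; the members have at most 10 non-hydrogen atoms. The reactant is a single open-chain molecule with no ring in it. At its centre is N1, drawn with a positive charge, which holds three neighbours: C7, C8 and an oxygen joined to it by a double bond. O9 hangs on C8 by a single bond and is drawn with a negative charge, and the two formal charges stand on N1 and O9 with C8 between them. The four reacting atoms make a short chain, running C7, N1, C8, O9, and the two ends of that chain are the atoms that meet. C7-O9 forms, and C7-N1 breaks in the same step. In the product, which is open-chain and carries no formal charges, C7 bears O9 in place of N1. O9 now bridges C7 and C8, and N1, uncharged, stands on C8 as the nitrogen of a nitroso group. Counted from the minimum at the reactant end of the path: electronic energies, gas phase, geometries from B3LYP-D3(BJ)/def2-SVP throughout. Between B3LYP/def2-SVP and B3LYP-D3(BJ)/def2-SVP this step's barrier moves by +0.3 kcal/mol: from 21.0 kcal/mol to 21.3 kcal/mol. Eight of ten of the 145 steps of its class computed alike show a move between +0.2 kcal/mol and +1.2 kcal/mol, with a median of +0.8 kcal/mol: this step lies inside that span. The rule to carry over to a next step of this class computed alike: barrier at B3LYP/def2-SVP plus the class's median gives the barrier at B3LYP-D3(BJ)/def2-SVP, within 0.6 kcal/mol for eight of ten or more of the steps counted. Two distances for this step: 0.3 kcal/mol between its barriers at B3LYP/def2-SVP and at B3LYP-D3(BJ)/def2-SVP as they stand, 0.5 kcal/mol once the median is added (21.8 kcal/mol): the latter is within the allowance; for this one step adding the median widens the miss. This step belongs to the 145 steps counted.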